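The reactant side shows a five-membered ring, a pyrrole with a ring nitrogen that carries hydrogen and an amino group on the carbon beside it. The whole step as drawn is `N[c:2]1[cH:8][cH:5][cH:1][nH:4]1>>N[C+:2]1[CH2:8][C-:5]=[CH:1][NH:4]1`. One hydrogen changes its place between two neighbouring ring carbons: C5-H5 breaks and C8-H5 forms. The product is drawn with a plus on the amino-bearing carbon and a minus on the carbon that gave up its hydrogen.

Reactant end of the path, transition state, product end: in that order, the named atoms' IAO charges, at B3LYP-D3(BJ)/def2-SVP, in e: H5 0.14, 0.26, 0.16; C5 -0.20, -0.41, -0.40; C8 -0.25, -0.28, -0.27; C2 0.15, 0.19, 0.27; N4 -0.22, -0.21, -0.24; C1 -0.12, -0.14, -0.18.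

H5 is the travelling hydrogen, bonded on the reactant side to a ring carbon and on the product side to the ring carbon next door, and at the transition state H5 is more positive than at the reactant end of the path, by 0.12 e, and than at the product end, by 0.10 e. C5 is the carbon that H5 leaves, the one drawn with the minus sign in the product, with C8 on one side and C1 on the other; the largest shift toward negative charge among the named atoms on the way to the transition state is C5's: 0.21 e.

Bond by bond, the Wiberg order (IAO basis, at B3LYP-D3(BJ)/def2-SVP) at the reactant end of the path, the transition state, the product end: C8-H5 0.00, 0.52, 0.92; C5-H5 0.95, 0.35, 0.01; C5-C1 1.56, 1.58, 1.91; C2-C8 1.50, 1.24, 0.97; C2-N4 1.20, 1.32, 1.50; C1-N4 1.22, 1.14, 0.90.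

The transition state has a single imaginary frequency of 1071i cm-1; of the stretching of the two forming and breaking bonds in that mode C5-H5 makes up the largest share, 68%.

Reactant end of the path, transition state, product end: in that order, the sum of the Wiberg orders of the changing bonds that end at one atom: H5 (C8-H5 and C5-H5): 0.95, 0.87, 0.93, all three within 0.10 of each other; C5 (C5-H5 and C5-C1): 2.51, 1.93, 1.92, the transition state's neither the lowest nor the highest of the three by as much as 0.10.

Lowest at the transition state, by 0.10 or more against both ends, in 84, neither lowest nor highest by that much in 15, highest in 1: that is how the sum of the orders of an atom's changing bonds stands in every 100 labelled carbon and hydrogen atoms, in the steps computed for this set as this one was, that have two or more such bonds and are more positive at the transition state than at either end of the path; H5 is among the 15 in which it is neither.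

For this hop of H5 across the ring edge from C5 to C8, the calculation gives an 81.8 kcal/mol barrier in electronic energy above the minimum at the reactant end of the path at ωB97M-V/def2-TZVP//B3LYP-D3(BJ)/def2-SVP in the gas phase.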